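`C/[N:5]=[CH:7]/[N-:3][N+:2]#[C:6]C(F)(F)F`

How high is the barrier of the step below at each of four levels of theory, and how far does each number lie from the one at the level of the optimisation?

The reactant carries a methyl group on N5 and a trifluoromethyl group on C6. C7 bears one hydrogen and stands between N5 and N3, while N2 stands between N3 and C6. The formal charges are negative on N3 and positive on N2. The step as drawn is `C/[N:5]=[CH:7]/[N-:3][N+:2]#[C:6]C(F)(F)F>>C[n:5]1[cH:7][n:3][n:2][c:6]1C(F)(F)F`.

Reading one side against the other, C6 and N5 are the two ends of an open chain of five heavy atoms, and C6-N5 is the one bond that forms. In the product as drawn, a five-membered ring holds the methyl group and the trifluoromethyl group on neighbouring atoms. The step drawn here, read from left to right, is a ring closure of an N-imidoyl nitrile imine to a 4H-1,2,4-triazole.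

The saddle point and the minima on both sides were optimised at B3LYP-D3(BJ)/def2-SVP in the gas phase, and every other level is a single point on those geometries. How much energy does the closure of this chain cost? What follows is electronic energy at B3LYP-D3(BJ)/def2-SVP in the gas phase wherever nothing else is named, with each barrier counted from the minimum at the reactant end of the path. The step has a 6.7 kcal/mol barrier in electronic energy above the minimum at the reactant end of the path at B3LYP-D3(BJ)/def2-SVP in the gas phase.

What do the other levels give for the same saddle point? The first single point yields a 6.7 kcal/mol barrier in electronic energy above the minimum at the reactant end of the path at M06-2X/6-311+G(d,p)//B3LYP-D3(BJ)/def2-SVP in the gas phase. Another functional with the same basis set yields a 5.8 kcal/mol barrier in electronic energy above the minimum at the reactant end of the path at ωB97X-D/6-311+G(d,p)//B3LYP-D3(BJ)/def2-SVP in the gas phase. The third single point keeps that second functional, pairs it with another basis set, and yields a 6.2 kcal/mol barrier in electronic energy above the minimum at the reactant end of the path at ωB97X-D/def2-SVP//B3LYP-D3(BJ)/def2-SVP in the gas phase.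

Now the product end of the path. From reactant to product, the step shows a reaction energy in electronic energy between the minima at the two ends of the path at B3LYP-D3(BJ)/def2-SVP in the gas phase that comes to -60.8 kcal/mol. The first single point returns a reaction energy in electronic energy between the minima at the two ends of the path at M06-2X/6-311+G(d,p)//B3LYP-D3(BJ)/def2-SVP in the gas phase that comes to -68.3 kcal/mol. The second returns a reaction energy in electronic energy between the minima at the two ends of the path at ωB97X-D/6-311+G(d,p)//B3LYP-D3(BJ)/def2-SVP in the gas phase that comes to -67.6 kcal/mol. The third returns a reaction energy in electronic energy between the minima at the two ends of the path at ωB97X-D/def2-SVP//B3LYP-D3(BJ)/def2-SVP in the gas phase that comes to -69.2 kcal/mol.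

How far does each single point lie from the barrier at the level of the optimisation? Taking them in the same order, in electronic energy in the gas phase, the change from B3LYP-D3(BJ)/def2-SVP to M06-2X/6-311+G(d,p)//B3LYP-D3(BJ)/def2-SVP moves the barrier, counted from the minimum at the reactant end of the path, by 0.0 kcal/mol, which counts as about the same. For the second single point, in electronic energy in the gas phase, the change from B3LYP-D3(BJ)/def2-SVP to ωB97X-D/6-311+G(d,p)//B3LYP-D3(BJ)/def2-SVP moves the barrier, counted from the minimum at the reactant end of the path, by 0.9 kcal/mol, which counts as about the same. For the third, in electronic energy in the gas phase, the change from B3LYP-D3(BJ)/def2-SVP to ωB97X-D/def2-SVP//B3LYP-D3(BJ)/def2-SVP moves the barrier, counted from the minimum at the reactant end of the path, by 0.5 kcal/mol, which counts as about the same.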